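In `C[S:6]Cc1ccco1` the sulfur S6 carries a methyl group and a methylene group, and that methylene group joins it to a five-membered furan ring at the ring carbon next to oxygen. In `CCC[CH2:9][Br:8]` the carbon C9 carries the bromine Br8 and a propyl chain, which makes it a primary carbon. The partners and their products are drawn as `C[S:6]Cc1ccco1.CCC[CH2:9][Br:8]>>CCC[CH2:9][S@@+:6](C)Cc1ccco1.[Br-:8]`. The step drawn here, read from left to right, is a bimolecular alkylation of a sulfide by an alkyl halide to a sulfonium salt. On the right-hand side S6 has three carbon substituents and a formal positive charge, and Br8 stands alone as the bromide anion. Two bonds are involved: S6-C9 forms and C9-Br8 breaks.

Working from the structures alone, the forecaster reasoned that a neutral sulfide displacing bromide at an unactivated primary carbon would be a slow process. The forecaster argued that the negative charge on the leaving bromide would be stabilised by the continuum, and that the positive charge developing on sulfur would be less well accommodated. The forecaster concluded that C9-Br8 would change earlier and that S6-C9 would catch up afterward. The forecaster pictured a central transition state because bond formation and cleavage would both be partial. A single smooth passage through one transition state would be expected, with no intermediate and no hidden second stage.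

The calculation can now be set against these structures. Barriers are counted from the complex of the two partners; unless something else is named they are given in electronic energy, in a conductor-like polarizable continuum model of acetonitrile, at B3LYP-D3(BJ)/ma-def2-SVP (with p functions on hydrogen); the geometries were optimised in that medium too. By bond order is meant the Wiberg bond order in the IAO basis, by charge the IAO charge.

The atoms to watch on the way up are S6, C9 and Br8: 23% into the stretch of the path in which the bonds change, the electronic energy at B3LYP-D3(BJ)/ma-def2-SVP (with p functions on hydrogen) in a conductor-like polarizable continuum model of acetonitrile stands at 12.2 kcal/mol above the complex of the two partners; S6-C9 is 2.80 Å long (bond order 0.12), C9-Br8 is 2.33 Å long (0.72).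

Where does the transition state lie? The transition state comes at 48% of the stretch of the path in which the bonds change. The blind forecast that the transition state would be central holds: judged by how far the bond changes have come at the transition state, 46% on average (under 40% early, over 60% late), the transition state is central; the per cent of the stretch says where it lies on the way, which is another measure.

Next comes the height of that saddle point. For this the calculation gives a barrier of 22.1 kcal/mol in electronic energy above the complex of the two partners at ωB97M-V/def2-TZVP//B3LYP-D3(BJ)/ma-def2-SVP (with p functions on hydrogen) in a conductor-like polarizable continuum model of acetonitrile. Beside it stands a barrier of 16.0 kcal/mol in electronic energy above the complex of the two partners at B3LYP-D3(BJ)/ma-def2-SVP (with p functions on hydrogen) in a conductor-like polarizable continuum model of acetonitrile. The blind forecast of 24.0 kcal/mol for the barrier in electronic energy above the complex of the two partners at B3LYP-D3(BJ)/ma-def2-SVP (with p functions on hydrogen) in a conductor-like polarizable continuum model of acetonitrile lies 8.0 kcal/mol over the calculated value.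

Do S6-C9 and C9-Br8 change together or one after the other? The blind forecast that C9-Br8 would change before S6-C9 along the path has the numbers leaning in its favour: the bond orders on either side of the transition state put C9-Br8 ahead, though the lead is not large enough on every measure for a firm call.

How many stages does the path pass through? The forecast that the path would run in one stage holds: the path has a single stage.

Beyond the transition state, S6 and Br8 are again the atoms to read: 77% into the stretch of the path in which the bonds change, the electronic energy at B3LYP-D3(BJ)/ma-def2-SVP (with p functions on hydrogen) in a conductor-like polarizable continuum model of acetonitrile stands at 9.7 kcal/mol above the complex of the two partners; S6-C9 is 2.21 Å long (bond order 0.72), C9-Br8 is 2.86 Å long (0.12).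

The point at 77% of that stretch is not the path's end: its energy stands 16.7 kcal/mol above the minimum at the product end of the path. The calculation finds a reaction energy of -7.0 kcal/mol in electronic energy between the minima at the two ends of the path at B3LYP-D3(BJ)/ma-def2-SVP (with p functions on hydrogen) in a conductor-like polarizable continuum model of acetonitrile.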